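`[CH2:10](COC)[n:2]1[c:9](-[c:4]2[c:7](c3cccc(c3n[cH:5]2)C(F)(F)F)[N:3]2C[C@H](C)O[C@H](C)[CH2:6]2)[n:1]nc1S`

The bond C9-C4 is the moving part of this molecule, and it joins a triazole ring to a quinoline ring: `[CH2:10](COC)[n:2]1[c:9](-[c:4]2[c:7](c3cccc(c3n[cH:5]2)C(F)(F)F)[N:3]2C[C@H](C)O[C@H](C)[CH2:6]2)[n:1]nc1S`. A neural network potential named OrbMol v2 provided both energies and geometries. The triazole ring also carries a sulfanyl group on its other carbon, and the quinoline ring carries a trifluoromethyl group on its benzo part; both groups sit away from C9-C4. The step is a rotation about the bond between two aromatic rings, through the plane. Each ring presents two edges to the other, and the substituents on those edges decide what meets what. Around C9-C4, N1 is bare, N2 bears a methylene carbon, C5 bears a hydrogen and C7 bears a nitrogen substituent. The chain on N2 is a methoxyethyl group, and its first carbon holds H10. The substituent on C7 is a morpholine ring attached through N3, with a methyl group on each carbon beside its oxygen, and C6 of that ring holds H6. The atoms to follow are H10, H5 on C5, and H6. Only this passage was computed, not the one that brings N2 past C7. The drawing leaves several matters open. How far from the flat form do the two rings rest at each end of the motion? Which edges pass each other, and which contacts become tightest there? Does the bond C9-C4 change length? Does the morpholine ring stay still on its own bond while the rings turn? How large is the barrier, and do the two ends differ in energy? The twist of one ring against the other goes from about 75° before the turn to 2° at the saddle and to about 60° after the turn. At the saddle point N2 faces C5 and N1 faces C7. The torsion angle N2-C9-C4-C7 measures -176° at the saddle point. On the edge where N2 faces C5, the closest contact at the saddle point is H10···H5 at 1.85 Å. At the saddle point, where N1 meets C7, N1···H6 is down to 2.30 Å. At the saddle point C9-C4 is 1.48 Å; it is 1.47 Å before the turn and 1.47 Å after the turn. C7-N3 turns as well on the way. The energies complete the picture. The measure is gas-phase electronic energy, from the first minimum. The turn requires a 10.6 kcal/mol barrier. The barrier comes from one initial conformer. The end minus the start is 0.3 kcal/mol, too little to call one the lower. The potential was trained to match ωB97M-V with def2-TZVPD.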